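The first thought on seeing the structures would go to the ring on the left of the arrow. The step as drawn is `C[Si](C)(C)C[c:5]1[n:9][s:4][c:8](=O)[o:3]1>>C[Si](C)(C)C[C:5]#[N+:9][S-:4].O=[C:8]=[O:3]`. The step drawn here, read from left to right, is a loss of carbon dioxide from a 1,3,4-oxathiazol-2-one to a nitrile sulfide. The ring of the reactant has five members. C5 carries the trimethylsilylmethyl group, and C8 carries an oxygen outside the ring. C5 is bonded to N9 and O3, S4 stands between N9 and C8, and O3 closes the ring to C8. Two bonds break, C5-O3 and S4-C8. What stays of the ring is the chain of C5, N9 and S4, drawn with a triple bond between C5 and N9, a positive nitrogen and a negative sulfur.

The forecaster reasoned that sulfur was large and that its bonds were long and weak. It thought that electron density flowing from the ring oxygen toward C8 would push the leaving carbon dioxide away from sulfur. S4-C8 was expected to lead the breaking. The forecaster assumed that partial delocalisation in the ring had shortened C5-O3 in the reactant, so that this bond should lag. The forecaster expected S4-C8 to be stretched beyond its normal length and C5-O3 to be stretched less. The forecaster concluded that both bonds would be substantially but incompletely broken and that the fragments would be largely formed. It concluded that the transition state would be central. The forecaster reasoned that this ring needed vigorous heating to lose carbon dioxide, and it inferred its barrier from that thought.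

The calculation can now be taken up point by point. The path has a single stage, and its saddle point has a single imaginary frequency of 383i cm-1. Take the carbon-oxygen bond of the ring: the optimised structures have C5-O3 at 1.37 Å at the reactant end of the path and C5-O3 at 2.06 Å at the transition state. The forecast of 1.85 Å for C5-O3 is 0.21 Å shorter than the calculated value. The sulfur-carbon bond of the ring appears in the same two structures with S4-C8 at 1.79 Å at the reactant end of the path and S4-C8 at 2.18 Å at the transition state. The forecast of 2.35 Å for S4-C8 is 0.17 Å longer than the calculated value.

Lengths alone leave the electronic changes open, so the next measure is the bonding itself. By bond order is meant the Wiberg bond order in the IAO basis, by charge the IAO charge, at B3LYP-D3(BJ)/def2-SVP. The saddle structure shows C5-O3 with a bond order of 0.26 at the transition state and S4-C8 with a bond order of 0.54. Beside them stand C5-N9 with a bond order of 2.24 and C8-O3 with a bond order of 1.55. Along the path S4-C8 lags behind C5-O3. The same structure has a synchronicity of 0.79 at the transition state. As for the motion across the saddle, C5-O3 makes up 61% of the stretching of the two breaking bonds in the imaginary mode, and S4-C8 makes up 39% of the stretching of the two breaking bonds in the imaginary mode.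

The charges can be read atom by atom. On sulfur the calculation pairs S4 with a charge of 0.33 e at the reactant end of the path with S4 with a charge of 0.08 e at the transition state. The ring oxygen has O3 with a charge of -0.29 e at the reactant end of the path and O3 with a charge of -0.44 e at the transition state. The carbon that leaves has C8 with a charge of 0.37 e at the reactant end of the path and C8 with a charge of 0.51 e at the transition state.

How far has the structure come at the saddle point? C5-O3 has covered 75% of the way to its product bond order, and S4-C8 has covered 49% of the way to its product bond order. The forecast that S4-C8 would lead the breaking and C5-O3 would lag does not hold. The two breaking bonds have made 62% of their change in bond order on average. The blind forecast that the transition state would be central does not hold: this is a late transition state.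

There remains the question of how high the path climbs. What follows is electronic energy at ωB97M-V/def2-TZVP on geometries from B3LYP-D3(BJ)/def2-SVP in the gas phase wherever nothing else is named, with each barrier counted from the minimum at the reactant end of the path. For the whole step the calculation returns a 14.7 kcal/mol reaction energy in electronic energy between the minima at the two ends of the path at ωB97M-V/def2-TZVP//B3LYP-D3(BJ)/def2-SVP in the gas phase. The climb to the saddle point comes out as a 35.8 kcal/mol barrier in electronic energy above the minimum at the reactant end of the path at ωB97M-V/def2-TZVP//B3LYP-D3(BJ)/def2-SVP in the gas phase. The blind forecast of 32.0 kcal/mol for the barrier in electronic energy above the minimum at the reactant end of the path at ωB97M-V/def2-TZVP//B3LYP-D3(BJ)/def2-SVP in the gas phase lies 3.8 kcal/mol under the calculated value.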